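Two groups stand on the reacting atoms in `CO[C:2]1=[N:7][C@H:5](c2ccccc2)[CH2:1]1>>CO[C:2](/[N:7]=[CH:5]/c1ccccc1)=[CH2:1]`: a methoxy group on C2 and a phenyl group on C5. C5 also bears one hydrogen, C1 bears two hydrogens and no other group, and N7 bears neither hydrogen nor group.

As drawn, from left to right, this step is a four-electron ring opening of a 1-azetine.

How are these atoms joined in `CO[C:2]1=[N:7][C@H:5](c2ccccc2)[CH2:1]1`? They make up a ring of four atoms, running C1, C2, N7, C5 and back to C1. The ring holds one double bond, between C2 and N7, so C2 carries the methoxy oxygen and the ring nitrogen at once. C1 is the methylene link between C2 and C5. C5 is a stereocentre as drawn, with N7, C1, the phenyl group and its hydrogen as its four neighbours.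

Which bonds change? One bond breaks: C1-C5, the ring bond between the methylene carbon and the carbon that holds the phenyl group. No bond forms between atoms not already joined. C1-C2 rises to a double bond. N7-C5 rises to a double bond. C2-N7 drops to a single bond.

What is new in `[CH2:1]=[C:2](/[N:7]=[CH:5]/c1ccccc1)OC`? The ring is gone, and an open chain stands in its place, with a methylene end at C1 and, at the other end, C5 with its hydrogen and phenyl group. C5 is no longer a stereocentre. The methoxy group stays on C2, and no atom enters or leaves, so the two species are isomers.

Both barriers count from the reactant at its lowest located minimum, at B3LYP-D3(BJ)/def2-SVP in the gas phase, with geometries and harmonic frequencies of that level; in this class one molecule passes through the saddle point. Vibrations keep half a quantum each even at absolute zero: the zero-point energy; its change on the way to the saddle point goes into the barrier. A correction of -1.7 kcal/mol leads from 28.4 kcal/mol in electronic energy to 26.7 kcal/mol with zero-point energy. 329 reactions counted for the class: a median correction of -1.8 kcal/mol, four in five between -2.1 kcal/mol and -1.5 kcal/mol. What to try on a further reaction of the class: take off 1.8 kcal/mol, allow a margin of 0.3 kcal/mol; at least four cases in five stayed inside that. Here: 26.6 kcal/mol with the median correction, 26.7 kcal/mol by the calculation: 0.1 kcal/mol apart, inside the margin.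

How often such an estimate holds was counted on some computed cases of the class; for further cases it may hold less often.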